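`C=C[C:1](C(=O)OC)=[N+:3]=[N-:5].C[C:6]#[C:8]C=O`

The ring of atoms in which the bonds change holds five members, C1, N3 and N5 from one molecule and C6 and C8 from the other, in the reaction `C=C[C:1](C(=O)OC)=[N+:3]=[N-:5].C[C:6]#[C:8]C=O>>C=C[C@@:1]1(C(=O)OC)[N:3]=[N:5][C:8](C=O)=[C:6]1C`. As drawn, from left to right, this step is a 1,3-dipolar cycloaddition of a diazo compound to an alkyne. The left side has two molecules. In the diazo compound, the terminal nitrogen N5 carries a formal negative charge, the central nitrogen N3 carries a formal positive charge, and the diazo carbon C1 bears a vinyl group and a methyl ester group. In the alkyne, a triple bond joins C6 and C8; C6 bears a methyl group and C8 an aldehyde group. The right side has one molecule, built on a five-membered ring of three carbon atoms and two nitrogen atoms, and it holds every atom of both molecules on the left. Two new bonds link the two molecules: C1-C6 forms between the diazo carbon and the alkyne carbon with the methyl group, and N5-C8 forms between the terminal nitrogen and the alkyne carbon with the aldehyde group. C1-N3, a double bond in the diazo compound, drops to a single bond. C6-C8 drops from a triple bond to a double bond. The formal charges on N3 and N5 are absent from the drawn product. C1 is a stereocentre in the product, drawn with one configuration. A single level serves throughout, B3LYP-D3(BJ)/def2-SVP in the gas phase, for geometries and harmonic frequencies too; in this class two molecules become one; for both reaction energies the reactant side's energy is taken off the product side's: a difference between the separate, relaxed molecules of the two sides; each species counts as an ideal gas at 1 atm, 298.15 K. The correction of this step is +18.1 kcal/mol: its reaction energy is -41.8 kcal/mol in electronic energy and -23.7 kcal/mol in free energy. Two molecules end as one, so free motion has turned into vibration: the entropy term alone comes to +15.5 kcal/mol; zero-point energy and thermal enthalpy make up the other +2.6 kcal/mol of the correction. Across all classes, over 22,021 computed steps in which two molecules become one (none larger than 28 non-hydrogen atoms), the corrections have their median at +18.1 kcal/mol; +16.1 kcal/mol to +19.7 kcal/mol holds four in five; so a step of no known class is estimated by its electronic reaction energy plus 18.1 kcal/mol, with 2.0 kcal/mol as the margin. The margin is too narrow for some kinds of joining, though, whose correction is only about 15 kcal/mol. Narrowed to this class (479 counted steps) the median correction is +17.6 kcal/mol and four in five fall between +15.8 kcal/mol and +19.3 kcal/mol; this step lies inside that range. On a further step of the class the estimate of the reaction energy in free energy is its electronic reaction energy plus 17.6 kcal/mol, give or take 1.8 kcal/mol, that range's farthest reach from its median; neither margin says how accurate a reaction energy is at this level: each measures the spread of the correction. For this step the coarser estimate, -23.7 kcal/mol, meets the computed value to the tenth. Worked with the class's median, -41.8 kcal/mol plus 17.6 kcal/mol comes to -24.2 kcal/mol, 0.5 kcal/mol from the computed -23.7 kcal/mol, inside the class's margin of 1.8 kcal/mol; on this step the rule by the count of molecules is the closer of the two.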